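Two bonds have to be made in `C[N:3]=[N+:4]=[N-:9].C1CC[C:5](C2CC2)=[CH:7]C1>>C[N:3]1[N:4]=[N:9][C@@H:7]2CCCC[C@:5]12C1CC1`: N3-C5 and N9-C7. Nothing on the drawing is cut outright. C5-C7 drops to a single bond, and N3-N4 drops to a single bond. The step drawn here, read from left to right, is a 1,3-dipolar cycloaddition of an azide to an alkene. N3 carries the methyl group, C5 carries the cyclopropyl group and sits in the six-membered ring, and C7 is its ring neighbour. The drawing stops there: it names no energy. What has to be known? How high does the saddle point stand above the separated molecules, how much energy lies between the two sides, and how far do those answers depend on the level that delivers them?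

The search for the saddle point ran at B3LYP-D3(BJ)/def2-SVP, and there the reacting atoms form a ring of five atoms. The minima on both sides were optimised at that level too, and every other level that comes up here is a single point on those geometries. Every energy needs its terms stated: what follows is electronic energy at B3LYP-D3(BJ)/def2-SVP in the gas phase, with each barrier counted from the separated molecules, wherever nothing else is named. How high, then, is the saddle point? The calculation finds a 14.6 kcal/mol barrier in electronic energy above the separated molecules at B3LYP-D3(BJ)/def2-SVP in the gas phase. And the two sides? Between them lies a reaction energy that comes to -27.0 kcal/mol in electronic energy between the separate, relaxed molecules of the two sides at B3LYP-D3(BJ)/def2-SVP in the gas phase.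

A sceptic asks for a second answer. What remains once the dispersion term is removed? Here stands a 24.3 kcal/mol barrier in electronic energy above the separated molecules at B3LYP/def2-SVP//B3LYP-D3(BJ)/def2-SVP in the gas phase, beside a reaction energy that comes to -16.7 kcal/mol in electronic energy between the separate, relaxed molecules of the two sides at B3LYP/def2-SVP//B3LYP-D3(BJ)/def2-SVP in the gas phase. How large is that term's part in the barrier? At B3LYP-D3(BJ)/def2-SVP, in electronic energy, the D3(BJ) dispersion term lowers the barrier, counted from the separated molecules, by 9.7 kcal/mol.

What does another functional give, with the dispersion term kept and the basis set unchanged? This single point brings a 15.0 kcal/mol barrier in electronic energy above the separated molecules at PBE0-D3(BJ)/def2-SVP//B3LYP-D3(BJ)/def2-SVP in the gas phase, alongside a reaction energy that comes to -34.4 kcal/mol in electronic energy between the separate, relaxed molecules of the two sides at PBE0-D3(BJ)/def2-SVP//B3LYP-D3(BJ)/def2-SVP in the gas phase. How does that stand against the geometry's own level? With B3LYP-D3(BJ)/def2-SVP as the reference, PBE0-D3(BJ)/def2-SVP//B3LYP-D3(BJ)/def2-SVP moves the barrier, counted from the separated molecules, by no more than 0.4 kcal/mol, in electronic energy in the gas phase: the two values count as about the same.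

Now the basis set changes as well, and the functional with it. What does the next level deliver? Its single point yields a 20.0 kcal/mol barrier in electronic energy above the separated molecules at M06-2X/6-311+G(d,p)//B3LYP-D3(BJ)/def2-SVP in the gas phase, alongside a reaction energy that comes to -31.4 kcal/mol in electronic energy between the separate, relaxed molecules of the two sides at M06-2X/6-311+G(d,p)//B3LYP-D3(BJ)/def2-SVP in the gas phase. And against the geometry's own level? With B3LYP-D3(BJ)/def2-SVP as the reference, M06-2X/6-311+G(d,p)//B3LYP-D3(BJ)/def2-SVP gives a barrier, counted from the separated molecules, that is 5.4 kcal/mol higher, in electronic energy in the gas phase.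

Two levels remain, and they share one functional while their basis sets differ. What does the first of them give? The answer is a 20.1 kcal/mol barrier in electronic energy above the separated molecules at ωB97X-D/6-311+G(d,p)//B3LYP-D3(BJ)/def2-SVP in the gas phase, with a reaction energy that comes to -31.3 kcal/mol in electronic energy between the separate, relaxed molecules of the two sides at ωB97X-D/6-311+G(d,p)//B3LYP-D3(BJ)/def2-SVP in the gas phase. What is its distance from the reference? With B3LYP-D3(BJ)/def2-SVP as the reference, ωB97X-D/6-311+G(d,p)//B3LYP-D3(BJ)/def2-SVP gives a barrier, counted from the separated molecules, that is 5.5 kcal/mol higher, in electronic energy in the gas phase. And the second? Here the calculation has a 23.6 kcal/mol barrier in electronic energy above the separated molecules at ωB97X-D/def2-TZVP//B3LYP-D3(BJ)/def2-SVP in the gas phase, with a reaction energy that comes to -27.1 kcal/mol in electronic energy between the separate, relaxed molecules of the two sides at ωB97X-D/def2-TZVP//B3LYP-D3(BJ)/def2-SVP in the gas phase. Which shift does that make? With B3LYP-D3(BJ)/def2-SVP as the reference, ωB97X-D/def2-TZVP//B3LYP-D3(BJ)/def2-SVP gives a barrier, counted from the separated molecules, that is 9.0 kcal/mol higher, in electronic energy in the gas phase.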